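The drawn structures come first: `O=c1[nH]c(=O)c(c([C:6]#[CH:4])n1COCCO)C.c1cc(ccc1C[N:7]=[N+:8]=[N-:3])F>>c1(F)ccc(cc1)C[n:7]1[n:8][n:3][c:6]([cH:4]1)-c1n(c([nH]c(=O)c1C)=O)COCCO`. In the substrate, C4 is the terminal carbon of the triple bond and carries a hydrogen, while C6 joins that triple bond to a ring. This ring is six-membered, with two ring nitrogens, two carbonyl groups and a methyl group, and one of its nitrogens bears a side chain that ends in a hydroxyl group. In the fluorobenzyl azide, N7 carries the benzylic carbon, N8 is the central nitrogen and N3 is the terminal one. Two bonds form, C4-N7 and C6-N3. The product contains a new five-membered ring.

Read left to right, the step is a cycloaddition of an azide to a terminal alkyne that gives the 1,4-triazole.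

The forecaster was shown the structures, the changing bonds, the method and what was asked, and no number. It reasoned that azide and alkyne would both have to bend at the saddle point. It expected the stabilisation of the triazole to develop only at a late stage. The uracil ring should lower the acceptor orbital of the alkyne and help slightly. The forecaster thought that the methyl group and the side chain beside C6 would twist that ring out of conjugation and keep the benefit small. In the gas phase the partners should be held together by stacking of the fluorobenzyl ring on the uracil and by contacts with the hydroxyl side chain. Part of that binding should be lost at the transition state, and the forecaster reasoned that this loss would add to the barrier.

For the forming bonds, the argument was a separate one. The forecaster reasoned that the acceptor group would polarise the alkyne and make C4 the more electrophilic position. It judged that N7 would carry a large share of the donor orbital. N3 should stay further from C6 under the hindrance at that carbon. Hence C4-N7 should be the more advanced bond, and C6-N3 should be the longer one.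

Both geometries and energies were taken from a neural network potential, OrbMol v2. The potential stands in for ωB97M-V with def2-TZVPD. Geometries and energies both include a correction from a small network taught on similar steps at the potential's target DFT level. Barriers are counted from the partners' complex, in gas-phase electronic energy.

How high does the transition state lie? The calculation arrives at an activation barrier of 23.3 kcal/mol. The blind guess of 23.0 kcal/mol for the barrier was 0.3 kcal/mol too low. The step as a whole comes to a -69.7 kcal/mol reaction energy, from the first minimum to the last. A single arrangement and conformer of the partners was followed, and a lower one may exist.

The structure of the saddle point is the next question. Charges and Wiberg bond orders were taken from GFN2-xTB. Within the alkyne and azide portions, the saddle point has a bond order of 2.53 for C4-C6 in the transition state, a bond order of 1.47 for N7-N8 and a bond order of 2.11 for N8-N3. The forming bonds show a bond order of 0.28 for C4-N7 and a bond order of 0.22 for C6-N3.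

Now the distances. The new ring of the product has C4-N7 of length 1.35 Å at the path's product end and C6-N3 measuring 1.36 Å at the path's product end. The optimised transition state has C4-N7 measuring 2.08 Å. The forecast of 2.08 Å for C4-N7 was right to the printed digit. Its partner bond appears with C6-N3 of length 2.23 Å at the transition state. The guess of 2.28 Å for C6-N3 proved 0.05 Å too long. The drawing leaves out a hydrogen bond from a hydroxyl hydrogen to N3, present at the transition state and at the end.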